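`C[S:3](C)=O.N#Cc1cccc([C:9](=[O:6])[O:1][OH:4])c1`

S3 of the sulfoxide `CS(C)=O` is bonded to two methyl groups and, by a drawn double bond, to one oxygen. The peracid `N#Cc1cccc([C:9](=[O:6])[O:1][OH:4])c1` holds its reacting atoms in one chain. C9 stands on the benzene ring, with a double bond to O6 and a single bond to O1. O1 is bonded to O4, and O4 bears H4. A cyano group stands on the same ring, meta to C9.

Which step do these two molecules make? With labels on the reacting atoms, the step is `C[S:3](C)=O.N#Cc1cccc([C:9](=[O:6])[O:1][OH:4])c1>>C[S:3](C)(=O)=[O:4].N#Cc1cccc([C:9]([OH:6])=[O:1])c1`. As drawn, from left to right, this step is an oxidation of a sulfoxide to a sulfone by a peracid. The barrier is computed for the neutral sulfoxide and the neutral peracid in the gas phase, so it gives no rate, and this step alone does not show how a sulfoxide compares with its sulfide.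

What happens at the sulfur? The sulfoxide has no bond between S3 and O4, and in this step S3-O4 forms. O4 is the outer oxygen of the peracid chain, with two bonds of its own. O4-O1 breaks, and O4-H4 breaks as well.

Where does H4 end up? It ends on O6, the oxygen drawn double to C9 in the peracid: H4-O6 forms. C9-O6 drops to a single bond. O1 has lost its partner O4, and O1-C9 rises to a double bond.

What is new in the products? In the sulfone, S3 bears two oxygens beside its two methyl groups, and O4 is the new one. In the carboxylic acid, C9 bears O1 as its doubly bonded oxygen and O6 as a hydroxyl oxygen holding the former H4.

In this class two molecules meet at the saddle point; level, geometries and harmonic frequencies: B3LYP-D3(BJ)/def2-SVP; ideal gases, 298.15 K, 1 atm each; barriers count from the separated molecules. To the electronic barrier are added the changes in zero-point energy and thermal enthalpy and the entropy term, which is minus the temperature times the change in entropy. This step's barrier is 3.7 kcal/mol in electronic energy and 14.4 kcal/mol in free energy: a correction of +10.7 kcal/mol. At the saddle point the two partners travel and tumble as one body; the free motion that is lost shows in the entropy term, +10.6 kcal/mol by itself. Among 53 steps of this class the correction runs from +10.4 kcal/mol to +11.7 kcal/mol in four cases of five, with +11.0 kcal/mol as its median; the step told here lies inside that range. With 11.0 kcal/mol added, the electronic barrier met the barrier in free energy within 0.7 kcal/mol in at least four of five counted steps; the same serves for a further step of the class. Here: 3.7 kcal/mol plus 11.0 kcal/mol makes 14.7 kcal/mol, against 14.4 kcal/mol computed: 0.3 kcal/mol apart, inside the margin.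

How often such an estimate holds was counted on some computed cases of the class; for further cases it may hold less often.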